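Both members carry out the same ring closure, drawn for the hydroxy member as `[H]/[N:2]=[C:4](\O)[N:6]=[C:8](N)N>>N[C:8]1(N)[N:6]=[C:4](O)[NH:2]1` and for the hydrogen member as `[H]/[N:2]=[CH:4]/[N:6]=[C:8](N)N>>N[C:8]1(N)[N:6]=[CH:4][NH:2]1`. The open chain runs N2, C4, N6, C8. The imine nitrogen N2 bears one hydrogen, and C8 bears two amino groups. The one new bond is C8-N2, which forms and closes a ring of four atoms. As drawn, C8-N6 drops to a single bond, C4-N6 rises to a double bond, and C4-N2 drops to a single bond. The group that varies sits on C4: a hydroxy group in `[H]/[N:2]=[C:4](\O)[N:6]=[C:8](N)N`, a hydrogen in `[H]/[N:2]=[CH:4]/[N:6]=[C:8](N)N`. C4 is no end of the new bond. It is bonded directly to N2, the attacking atom, and it is a ring atom of the product.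

From the structures alone, the forecaster reasoned that the oxygen lone pairs would feed into the conjugated chain of the open reactant and stabilise it in a way that a hydrogen on C4 could not. It reasoned that the closure would interrupt this conjugation and that part of the extra stabilisation would be lost on the way to the saddle point. The forecaster thought that a donor might also make N2 a stronger nucleophile, but it judged that the geometric demands of so tight a closure should outweigh that help. The forecaster therefore expected the hydrogen member to have the lower barrier, and it expected a gap between the two.

On the convention of the energies, barriers are counted from the minimum at the reactant end of the path; unless something else is named they are given in electronic energy, in the gas phase, at ωB97M-V/def2-TZVP//B3LYP-D3(BJ)/def2-SVP. As to which member lies below the other, the blind forecast that the hydrogen member would have the lower barrier holds: the barrier in electronic energy above the minimum at the reactant end of the path at ωB97M-V/def2-TZVP//B3LYP-D3(BJ)/def2-SVP in the gas phase for the hydroxy member, 41.8 kcal/mol, is higher than that for the hydrogen member, 40.5 kcal/mol. The blind forecast of 3.0 kcal/mol for the gap by which the hydrogen member would lie below the other, both barriers taken in electronic energy above the minimum at the reactant end of the path at ωB97M-V/def2-TZVP//B3LYP-D3(BJ)/def2-SVP in the gas phase, came out 1.7 kcal/mol too large, which counts as a hit. From one member to the other, the barrier in electronic energy above the minimum at the reactant end of the path at ωB97M-V/def2-TZVP//B3LYP-D3(BJ)/def2-SVP in the gas phase of the hydroxy member lies 1.3 kcal/mol above that of the hydrogen member.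

The saddle points come next, beginning with the new bond and its two ends. For what follows, the charges are IAO charges and the bond orders are of Wiberg's kind, in the IAO basis, at B3LYP-D3(BJ)/def2-SVP. In the optimised structures the two members are about the same in the C8-N2 distance and the charge on C8, all at the transition state. At the attacking atom the calculation finds N2 with a charge of -0.55 e at the transition state of the hydroxy member and N2 with a charge of -0.53 e at the transition state of the hydrogen member. On the position along the path, the transition state is late in both members. At the end of the step, the reaction energy in electronic energy between the minima at the two ends of the path at ωB97M-V/def2-TZVP//B3LYP-D3(BJ)/def2-SVP in the gas phase for the hydroxy member, 38.7 kcal/mol, is higher than that for the hydrogen member, 36.2 kcal/mol.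

A second pair of values closes the comparison. The hydroxy member has a barrier of 46.4 kcal/mol in electronic energy above the minimum at the reactant end of the path at B3LYP-D3(BJ)/def2-SVP in the gas phase for the hydroxy member. The hydrogen member has a barrier of 45.4 kcal/mol in electronic energy above the minimum at the reactant end of the path at B3LYP-D3(BJ)/def2-SVP in the gas phase for the hydrogen member.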